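`N#C[C:8]1=[CH:2][CH:9]=[CH:7]CC1.COC(=O)[C:5]#[C:6]C`

We have two bonds to make, C8-C5 and C7-C6, and we write them against the whole step: `N#C[C:8]1=[CH:2][CH:9]=[CH:7]CC1.COC(=O)[C:5]#[C:6]C>>COC(=O)[C:5]1=[C:6](C)[C@@H:7]2CC[C@@:8]1(C#N)[CH:2]=[CH:9]2`. Both new bonds start from the ends of the carbon stretch C8, C2, C9, C7 in the six-membered ring of the first molecule, and they reach the two alkyne carbons, C5 and C6. No bond is drawn as breaking outright. What else changes on the board is bond order: C8-C2 drops to a single bond, C9-C7 drops to a single bond, C2-C9 rises to a double bond, and C5-C6 passes from triple to double. C5 carries the ester group, C6 the methyl group and C8 the cyano group. In the product, C8 and C7 are bridgeheads joined by three bridges of two carbons each. As drawn, from left to right, this step is a Diels-Alder reaction with an alkyne as the dienophile. Turning an acyl group about its bond to the alkyne carbon can give more than one saddle point, and only one of them is given here, so its barrier is not shown to be the lowest; in a check of twelve reactions of ester and ketone alkynes (b3lyp-d3bj with def2-svp, three starts each, one group turned) two or three were found, the next about as high as the lowest on ten.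

Now let us say where the calculation stands. The saddle point of this step and the minima on both sides are optimised at B3LYP-D3(BJ)/def2-SVP, and at that saddle point the reacting atoms form a ring of six atoms. The other two levels are single points on those structures. So we have open questions on the board. What does a change of level do to the barrier of this saddle point, and by how much? What barrier stands at each level? What reaction energy goes with each?

For the energies that come, the level is B3LYP-D3(BJ)/def2-SVP in the gas phase, the energies are given in electronic energy and a barrier is counted from the separated molecules, unless something else is named. We take the shifts ahead of the barriers themselves, beginning with the older-looking name on our list. Going from B3LYP-D3(BJ)/def2-SVP to B3LYP/6-31G(d)//B3LYP-D3(BJ)/def2-SVP, in electronic energy in the gas phase, raises the barrier, counted from the separated molecules, by 12.0 kcal/mol. We turn to the remaining single point. Going from B3LYP-D3(BJ)/def2-SVP to ωB97X-D/6-311+G(d,p)//B3LYP-D3(BJ)/def2-SVP, in electronic energy in the gas phase, raises the barrier, counted from the separated molecules, by 7.5 kcal/mol.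

Now we write the barriers themselves, with the geometry's own level in front and the others in the same order. With the saddle point and the minima on both sides kept as optimised at B3LYP-D3(BJ)/def2-SVP, the barrier in electronic energy above the separated molecules in the gas phase comes to 14.3 kcal/mol at B3LYP-D3(BJ)/def2-SVP, 26.3 kcal/mol at B3LYP/6-31G(d) and 21.8 kcal/mol at ωB97X-D/6-311+G(d,p).

That leaves the two ends of the step, and we keep the same order of levels for them. For the whole step we write down a reaction energy of -47.5 kcal/mol in electronic energy between the separate, relaxed molecules of the two sides at B3LYP-D3(BJ)/def2-SVP in the gas phase. Beside it goes a reaction energy of -35.0 kcal/mol in electronic energy between the separate, relaxed molecules of the two sides at B3LYP/6-31G(d)//B3LYP-D3(BJ)/def2-SVP in the gas phase. The last entry on the board is a reaction energy of -47.7 kcal/mol in electronic energy between the separate, relaxed molecules of the two sides at ωB97X-D/6-311+G(d,p)//B3LYP-D3(BJ)/def2-SVP in the gas phase.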